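The question is how high the barrier of this step stands at three levels of theory, with all three using one set of optimised structures: `Fc1cc(F)cc([C:7]2=[C:4](Cl)[C:9](=[O:1])[C:10](=[O:6])[O:5]2)c1>>[O+:6]#[C-:10].Fc1cc(F)cc([C:7](=[O:5])[C:4](Cl)=[C:9]=[O:1])c1`.

Two bonds have to be broken, O5-C10 and C10-C9, and no new bond has to be made between atoms that stand apart in the reactant. Both of these bonds end at C10, which leaves with O6 as carbon monoxide, `[C-:10]#[O+:6]`. The reactant `[O:6]=[C:10]1[O:5][C:7](c2cc(F)cc(F)c2)=[C:4](Cl)[C:9]1=[O:1]` has a five-membered ring of C7, C4, C9, C10 and O5, and the loss of C10 opens that ring. What remains is the open chain `[O:1]=[C:9]=[C:4](Cl)[C:7](=[O:5])c1cc(F)cc(F)c1`. In it O5-C7 rises to a double bond, C4-C7 drops to a single bond and C9-C4 rises to a double bond, while in the carbon monoxide C10-O6 rises to a triple bond. The chlorine stays on C4, the difluorophenyl group stays on C7, and C9 ends up between C4 and O1 in a ketene unit. The step drawn here, read from left to right, is a loss of carbon monoxide from a furan-2,3-dione to an alpha-oxoketene.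

The saddle point and the minima on both sides were optimised at B3LYP-D3(BJ)/def2-SVP, and the other two levels are single points on those structures. Three things are open. How high is the saddle point at the level of the structures themselves? What number does each further level put on the barrier and on the reaction energy? By how much does each barrier differ from the one at the level of the structures?

For all of this, what follows is electronic energy at B3LYP-D3(BJ)/def2-SVP in the gas phase wherever nothing else is named, with each barrier counted from the reactant at its lowest located minimum. The calculation starts from a barrier of 34.6 kcal/mol in electronic energy above the reactant at its lowest located minimum at B3LYP-D3(BJ)/def2-SVP in the gas phase. The overall step carries a reaction energy of 28.3 kcal/mol in electronic energy between the separate, relaxed molecules of the two sides at B3LYP-D3(BJ)/def2-SVP in the gas phase.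

Now to the single points, taken one level at a time. The saddle point now carries a barrier of 35.8 kcal/mol in electronic energy above the reactant at its lowest located minimum at M06-2X/6-31G(d)//B3LYP-D3(BJ)/def2-SVP in the gas phase. For the overall step the entry is a reaction energy of 26.1 kcal/mol in electronic energy between the separate, relaxed molecules of the two sides at M06-2X/6-31G(d)//B3LYP-D3(BJ)/def2-SVP in the gas phase. Set against B3LYP-D3(BJ)/def2-SVP, M06-2X/6-31G(d)//B3LYP-D3(BJ)/def2-SVP raises the barrier, counted from the reactant at its lowest located minimum, by 1.2 kcal/mol, both in electronic energy in the gas phase.

The second set of single points places the saddle point at a barrier of 32.3 kcal/mol in electronic energy above the reactant at its lowest located minimum at ωB97M-V/def2-TZVP//B3LYP-D3(BJ)/def2-SVP in the gas phase. The overall step stands at a reaction energy of 19.7 kcal/mol in electronic energy between the separate, relaxed molecules of the two sides at ωB97M-V/def2-TZVP//B3LYP-D3(BJ)/def2-SVP in the gas phase. Set against B3LYP-D3(BJ)/def2-SVP, ωB97M-V/def2-TZVP//B3LYP-D3(BJ)/def2-SVP lowers the barrier, counted from the reactant at its lowest located minimum, by 2.3 kcal/mol, both in electronic energy in the gas phase.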